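`CC/[CH:1]=[CH:6]/[CH:7]=[CH2:5].N#C[C:8]#[CH:3]>>CC[C@@H:1]1[CH:6]=[CH:7][CH2:5][CH:3]=[C:8]1C#N`

`COB(OC)/[CH:1]=[CH:6]/[CH:7]=[CH2:5].N#C[C:8]#[CH:3]>>COB(OC)[C@H:1]1[CH:6]=[CH:7][CH2:5][CH:3]=[C:8]1C#N`

Each of the two reactions drawn here, read from left to right, is a Diels-Alder reaction with an alkyne as the dienophile.

The single change between the two structures is the group on C1: an ethyl group in the ethyl member, and in the dimethoxyboryl member a boron atom bonded to C1 and carrying two methoxy groups. The rest of the drawing is shared. The diene in each reaction is a four-carbon chain with double bonds at C6-C1 and C5-C7, joined by the single bond C7-C6, and it ends in the unsubstituted methylene carbon C5. The dienophile is one and the same molecule in both reactions, an alkyne whose triple bond C3-C8 has a hydrogen on C3 and a cyano group on C8. Two bonds form, C5-C3 and C1-C8, and no bond breaks. C6-C1 drops to a single bond, C5-C7 drops to a single bond, C7-C6 rises to a double bond, and C3-C8 drops from a triple to a double bond. The varied group stands directly on C1, an atom that gains a new bond. Each product is a six-membered carbon ring with double bonds at C7-C6 and C3-C8, in which C1, bearing the varied group, lies next to C8 with its cyano group.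

All barriers here come from one level, B3LYP-D3(BJ)/def2-SVP, in the gas phase; at 1.0 kcal/mol or less a gap counts as too close to call; a barrier means, for both members, the height above the separated molecules; the geometries come from B3LYP-D3(BJ)/def2-SVP for both kinds of energy, the harmonic frequencies from the same level; 298.15 K and 1 atm, ideal gas, are the conditions of the free energies; from two separated molecules a barrier in free energy also counts the free motion that is lost when the two move as one at the saddle point, which the electronic energy leaves out.

In electronic energy the barrier is 10.2 kcal/mol for the ethyl member and 11.1 kcal/mol for the dimethoxyboryl member; with 0.9 kcal/mol between the two, the barriers are too close to call.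

In free energy one finds a barrier of 22.4 kcal/mol for the ethyl member and of 23.7 kcal/mol for the dimethoxyboryl member; the ethyl member's is the lower by 1.3 kcal/mol.

Between electronic energy and free energy the two barriers move by +12.2 kcal/mol (the ethyl member) and +12.6 kcal/mol (the dimethoxyboryl member): the gap (the dimethoxyboryl member's barrier less the ethyl member's) goes from +0.9 kcal/mol to +1.3 kcal/mol and so moves by 0.4 kcal/mol.

Over 215 counted pairs, made of 239 reactions of this class, a barrier's move has a median size of 12.5 kcal/mol, a gap's move one of 0.4 kcal/mol, and eight of ten gaps move by no more than 0.7 kcal/mol; the order that is called in electronic energy, in 138 pairs, stands in free energy in 126, is turned round in none and is too close to call in 12; this pair is among those counted.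

With a further pair of the class in view, take the gap in electronic energy as the estimate of the gap in free energy, usually to within 0.7 kcal/mol; against a gap's 0.4 kcal/mol, a barrier's own median move is 12.5 kcal/mol: twice as much or more; none of these numbers says how accurate the harmonic treatment is.

The gap of this pair moves by 0.4 kcal/mol, which lies within the 0.7 kcal/mol that covers eight cases of ten; too close to call in electronic energy, the pair's order is called in free energy: the ethyl member has the lower barrier.

How often such an estimate holds was counted on some computed cases of the class; for further cases it may hold less often.

Outside that comparison, on the same geometries, the more reliable ωB97M-V/def2-TZVP gives electronic barriers of 18.4 kcal/mol for the ethyl member and 18.2 kcal/mol for the dimethoxyboryl member. In free energy, by the same corrections as above, they become 30.6 kcal/mol for the ethyl member and 30.8 kcal/mol for the dimethoxyboryl member, so there the two barriers are too close to rank.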